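At the reactant end of the path, where every bond is still as drawn, stand the two partners of this reaction: `[CH:4]#[N+:7][CH2-:6].C/[CH:3]=[N:1]/c1ccc(OC(F)(F)F)cc1>>C[C@H:3]1[CH:4]=[N:7][CH2:6][N:1]1c1ccc(OC(F)(F)F)cc1`.

One partner is a chain of three heavy atoms. C4 carries one hydrogen and a triple bond to N7, N7 bears the positive formal charge, and C6, a methylene end joined to N7, bears the negative one. The other partner has C3 carrying a methyl group and one hydrogen, with a double bond to N1; N1 in turn carries a benzene ring, and a trifluoromethoxy group stands para to N1 on that ring.

The step drawn here, read from left to right, is a 1,3-dipolar cycloaddition of a nitrile ylide to an imine.

Two bonds form, C4-C3 and C6-N1. Each joins an end of the three-atom chain to an end of the double bond: C4 goes to C3, and C6 goes to N1. C3-N1 drops to a single bond, and C4-N7 drops from a triple to a double bond. In the drawn product, C3 is joined to C4 and N1, C6 is joined to N7 and N1, and N7 carries no formal charge. The product holds a five-membered ring, and the methyl group and the benzene ring remain on it as substituents.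

Two conventions come in here. Unless something else is named, barriers are counted from the complex of the two partners and given in electronic energy, in the gas phase, at B3LYP-D3(BJ)/def2-SVP. The bond orders are of Wiberg's kind, in the IAO basis. Along the path the bonds change in one stage.

How far apart do C4 and C3, and C6 and N1, stand partway up the climb? 24% of the way along the stretch of the path in which the bonds change, the electronic energy at B3LYP-D3(BJ)/def2-SVP in the gas phase lies 7.9 kcal/mol above the complex of the two partners; C4-C3 measures 2.32 Å (bond order 0.23), C6-N1 measures 2.56 Å (0.11).

Where does the transition state lie? The transition state lies at 35% of the stretch of the path in which the bonds change.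

How high does the transition state stand? The calculation gives a barrier of 8.9 kcal/mol at B3LYP-D3(BJ)/def2-SVP in the gas phase, in electronic energy, above the complex of the two partners. Beside it stands a barrier of 10.2 kcal/mol at ωB97M-V/def2-TZVP//B3LYP-D3(BJ)/def2-SVP in the gas phase, in electronic energy, above the complex of the two partners.

How far have the two forming bonds come there, in bond order? The two forming bonds have made 27% of their change in bond order at the transition state, on average: by that measure (under 40% early, over 60% late) it is early; where it lies on the way, in per cent of the stretch, is another measure.

What do C4-C3 and C6-N1 measure on the other side of the transition state? 99% of the way along the stretch of the path in which the bonds change, the electronic energy at B3LYP-D3(BJ)/def2-SVP in the gas phase lies 40.8 kcal/mol below the complex of the two partners; C4-C3 measures 1.52 Å (bond order 0.98), C6-N1 measures 1.66 Å (0.88). From the point at 99% of that stretch the energy has 16.1 kcal/mol yet to fall to the minimum at the product end of the path. The step carries a -56.9 kcal/mol reaction energy at B3LYP-D3(BJ)/def2-SVP in the gas phase, in electronic energy, between the minima at the two ends of the path.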